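`C[O:4][CH2:6][C@@H:9](O)[N:8](C)N`

Start with what the drawing allows. C6 is a methylene carbon that carries the methoxy oxygen O4. Its neighbour C9 carries a hydroxyl group and the nitrogen N8, and N8 in turn bears a methyl group and an amino group. The step as drawn is `C[O:4][CH2:6][C@@H:9](O)[N:8](C)N>>C[O:4][C@@H:9](O)[CH2:6][N:8](C)N`. Trust only what the two sides show: C6-N8 forms, C9-O4 forms, C6-O4 breaks and C9-N8 breaks, so the methoxy oxygen and the nitrogen trade carbons. The hydroxyl group stays on C9 on both sides. The reacting atoms form a ring of four atoms at the transition state.

What does a forecast from the structures alone claim? The forecaster reasoned that stretching C9-N8 would leave positive charge on C9 for the hydroxyl oxygen to stabilise. It expected O4 to lean over and bridge toward C9. Only then should C6-O4 break, and N8 should attack C6 to open the bridge. The path would thus run in two stages, with C9-N8 changing before C6-O4. The forecaster judged that the transition state would be central, since the bridged arrangement would stand midway between the two isomers. It reasoned that the barrier would lie below that of a bare four-centre exchange, and that it would lie above that of an ordinary substitution.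

Each claim now goes to the calculation. Unless something else is named, an energy here is an electronic energy at B3LYP-D3(BJ)/def2-SVP in the gas phase, and a barrier is counted from the minimum at the reactant end of the path. By bond order is meant the Wiberg bond order in the IAO basis.

What separates C6 from N8, and C9 from O4, at the opening of the stretch? At 1% of the stretch of the path in which the bonds change the electronic energy at B3LYP-D3(BJ)/def2-SVP in the gas phase is 24.5 kcal/mol above the minimum at the reactant end of the path, with C6-N8 at 2.20 Å (bond order 0.05), C9-O4 at 2.40 Å (0.02), C6-O4 at 1.54 Å (0.88), C9-N8 at 1.53 Å (0.89).

Where does the transition state lie? The transition state lies at 44% of the stretch of the path in which the bonds change.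

How high does it stand? The climb comes out as a barrier of 88.8 kcal/mol in electronic energy above the minimum at the reactant end of the path at ωB97M-V/def2-TZVP//B3LYP-D3(BJ)/def2-SVP in the gas phase. Computed along the path itself, the climb comes to a barrier of 85.4 kcal/mol in electronic energy above the minimum at the reactant end of the path at B3LYP-D3(BJ)/def2-SVP in the gas phase. The blind forecast of 38.0 kcal/mol for the barrier in electronic energy above the minimum at the reactant end of the path at B3LYP-D3(BJ)/def2-SVP in the gas phase was 47.4 kcal/mol too low.

And how far have C6-N8, C9-O4, C6-O4 and C9-N8 moved at that point? The blind forecast that the transition state would be central holds: the four forming and breaking bonds have made 49% of their change in bond order at the transition state, on average: by that measure (under 40% early, over 60% late) it is central; where it lies on the way, in per cent of the stretch, is another measure.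

What do C6-N8 and C9-O4 look like at a point past the transition state? At 75% of the stretch of the path in which the bonds change the electronic energy at B3LYP-D3(BJ)/def2-SVP in the gas phase is 53.4 kcal/mol above the minimum at the reactant end of the path, with C6-N8 at 1.49 Å (bond order 0.92), C9-O4 at 1.97 Å (0.56), C6-O4 at 2.31 Å (0.03), C9-N8 at 2.11 Å (0.11). The forecast that O4 would bridge to C9 before C6-O4 broke and N8 attacked C6 does not hold: here C9-O4 lags behind both changes. The point at 75% of that stretch is not the path's end: its energy stands 55.2 kcal/mol above the minimum at the product end of the path. The calculation gives a reaction energy of -1.8 kcal/mol in electronic energy between the minima at the two ends of the path at B3LYP-D3(BJ)/def2-SVP in the gas phase.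

Do the bonds change together or one after the other? Along the path C9-N8 changes before C9-O4.

What of the pair C9-N8 and C6-O4? The blind forecast that C9-N8 would change before C6-O4 along the path has the numbers leaning against it: at the point past the transition state they put C6-O4 ahead, though not by enough on every measure for a firm call.

On the count of stages, the forecast that the path would run in two stages does not hold: the path has a single stage.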